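`C/C=[C:6](/O)[O:1]/[CH:8]=[N:9]/N`

What sits on the reacting atoms, going by the drawing alone? C6 carries a hydroxyl group and a double bond to a carbon that bears a methyl group. O1 links C6 to C8. C8 carries one hydrogen and a double bond to N9, and N9 bears an amino group. The step as drawn is `C/C=[C:6](/O)[O:1]/[CH:8]=[N:9]/N>>C/C=[C:6](/O)[N:9](N)[CH:8]=[O:1]`. Which bonds must change? C6-N9 forms and C6-O1 breaks, C8-O1 rises to a double bond, and C8-N9 drops to a single bond. The reacting atoms form a ring of four atoms at the transition state.

From the structures one would expect the amino group to raise the nucleophilicity of N9, and the attack of N9 on C6 should be the leading motion. The forecaster thought C6 electron rich rather than electrophilic, and it reasoned that the attack would be hard, though its premise was mistaken in that the electron-rich end of this alkene is the methyl-bearing carbon, not C6. It expected the new bond to C6 to form first, with the loss of the old one to come only then. The forecaster pictured a path in two stages through one saddle, with C6-N9 forming and then C6-O1 breaking. It reasoned that the saddle would sit roughly midway, since the bond being made and the bond being lost should both be partly developed there. The forecaster concluded that the four-membered arrangement and the poor electrophile it saw at C6 would both add to the barrier.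

Each of these claims needs checking. Let the calculation speak, and first on its terms. Unless something else is named, an energy here is an electronic energy at B3LYP-D3(BJ)/def2-SVP in the gas phase, and a barrier is counted from the minimum at the reactant end of the path. The bond orders are of Wiberg's kind, in the IAO basis and the charges are IAO charges.

Where do C6-N9 and C6-O1 stand on the climb? 25% into the stretch of the path in which the bonds change, the electronic energy at B3LYP-D3(BJ)/def2-SVP in the gas phase stands at 41.9 kcal/mol above the minimum at the reactant end of the path; C6-N9 is 2.12 Å long (bond order 0.14), C6-O1 is 1.72 Å long (0.67). And where is the saddle in that stretch? The transition state lies at 47% of the stretch of the path in which the bonds change. How high is it? Its height comes out as a 53.0 kcal/mol barrier in electronic energy above the minimum at the reactant end of the path at B3LYP-D3(BJ)/def2-SVP in the gas phase. Beside it stands a 52.6 kcal/mol barrier in electronic energy above the minimum at the reactant end of the path at ωB97M-V/def2-TZVP//B3LYP-D3(BJ)/def2-SVP in the gas phase. On the height, the blind forecast of 36.0 kcal/mol for the barrier in electronic energy above the minimum at the reactant end of the path at B3LYP-D3(BJ)/def2-SVP in the gas phase lies 17.0 kcal/mol under the calculated value. For the place of the saddle, the blind forecast that the transition state would be central holds: judged by how far the bond changes have come, the transition state is central.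

When does each bond at C6 reach its midpoint? C6-N9 is half changed at 55% of the stretch of the path in which the bonds change, and C6-O1 is half changed at 40% of that stretch. What stands at the saddle itself? At the transition state, C6-O1 is further along than C6-N9. Concerning the sequence, the blind forecast that C6-N9 would change before C6-O1 along the path has the numbers leaning against it: they put C6-O1 ahead, though not by enough on every measure for a firm call. The forecast that the path would run in two stages does not hold: the path has a single stage.

What remains of C6-O1 beyond the saddle, and how much of C6-N9 stands? 74% into the stretch of the path in which the bonds change, the electronic energy at B3LYP-D3(BJ)/def2-SVP in the gas phase stands at 37.3 kcal/mol above the minimum at the reactant end of the path; C6-N9 is 1.76 Å long (bond order 0.72), C6-O1 is 2.21 Å long (0.08). At 74% of that stretch the path is not yet at its end: the energy there lies 49.7 kcal/mol above the minimum at the product end of the path. The calculation gives a reaction energy of -12.4 kcal/mol in electronic energy between the minima at the two ends of the path at B3LYP-D3(BJ)/def2-SVP in the gas phase.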